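`CC[S+:4]([CH-:5]C)[CH2:9][CH3:3]>>CC[S:4][CH2:5]C.[CH2:9]=[CH2:3]`

`CC[S+:4]([CH2:9][CH3:3])[CH-:5]C#N>>[CH2:3]=[CH2:9].CC[S:4][CH2:5]C#N`

Taken from left to right as drawn, each of the two reactions is an alpha',beta elimination of a free sulfonium ylide over five centres, the ylide carbon taking the beta hydrogen, giving an alkene and a sulfide.

The single change between the two structures is the group on C5: a methyl group in the methyl member, a cyano group in the cyano member. The left-hand side of each reaction holds one molecule, the ylide, with a formal positive charge on S4 and a formal negative charge on C5; S4 is bonded to C5 and to C9, and C9 to C3, which bears H3. The right-hand side holds two uncharged molecules: the alkene, made up of C3 and C9, and the sulfide, in which S4 remains bonded to C5. In both reactions the H3-C5 bond forms, the H3-C3 bond breaks, the C9-S4 bond breaks, and C3-C9 rises to a double bond. The changed group stands directly on C5, an atom with a bond that changes, on both sides of each reaction.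

Either member's reaction energy is a difference between the separate, relaxed molecules of the two sides: right-hand side less left-hand side; the same structures, those optimised at B3LYP-D3(BJ)/def2-SVP, are used at both levels; a difference of 1.0 kcal/mol or less is too close to call; above that, the lower reaction energy is the more negative or less positive one; what is compared throughout is the electronic reaction energy in the gas phase.

At M06-2X/def2-TZVP the reaction energy of the methyl member is -28.5 kcal/mol and that of the cyano member -7.7 kcal/mol: the methyl member is lower in reaction energy by 20.8 kcal/mol.

At ωB97M-V/def2-TZVP the methyl member shows a reaction energy of -28.4 kcal/mol, the cyano member one of -7.8 kcal/mol; the difference comes to 20.6 kcal/mol, and the lower value belongs to the methyl member.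

The difference, the cyano member's reaction energy less the methyl member's, is what a formal exchange would cost or give: the cyano member's reaction forwards together with the methyl member's backwards.

Between M06-2X/def2-TZVP and ωB97M-V/def2-TZVP the shifts in reaction energy are +0.1 kcal/mol for the methyl member, -0.1 kcal/mol for the cyano member: the difference goes from +20.8 kcal/mol to +20.6 kcal/mol, a change of 0.2 kcal/mol.

From 38 reactions of this class 45 pairs were formed and counted: the median sizes are 0.9 kcal/mol for the shift of a reaction energy and 0.4 kcal/mol for the change of a difference; in eight pairs out of ten the change stays at 0.9 kcal/mol or less; 30 pairs can be ranked at M06-2X/def2-TZVP, and at ωB97M-V/def2-TZVP the ranking is unchanged in 27, reversed in none and lost, as too close, in 3; this pair was itself counted for the class.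

Looking ahead to the next pair of this class, estimate the difference at ωB97M-V/def2-TZVP by the one at M06-2X/def2-TZVP; eight times out of ten the two lie within 0.9 kcal/mol; in 27 of the 30 ranked pairs the lower member stays the same; one reaction energy alone shifts by 0.9 kcal/mol in the median, at least double the 0.4 kcal/mol of a difference; what is measured is the change of level, not the error of either level.

In this pair the difference changes by 0.2 kcal/mol, within the rule's 0.9 kcal/mol; the methyl member stays the lower member, at M06-2X/def2-TZVP and at ωB97M-V/def2-TZVP.

How often such an estimate holds was counted on some computed cases of the class; for further cases it may hold less often.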